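`CC(C)/[CH:5]=[CH:6]/[CH2:1][SiH3:7]`

Student: If the isopropyl group on C5 is replaced by a 4-(trifluoromethyl)phenyl group, what happens to the barrier of this silicon shift, and what differs at the transition state?

Tutor: Let's start from the drawings. The isopropyl member runs as `CC(C)/[CH:5]=[CH:6]/[CH2:1][SiH3:7]>>CC(C)[C@H:5]([CH:6]=[CH2:1])[SiH3:7]`, and the 4-(trifluoromethyl)phenyl member runs as `FC(F)(F)c1ccc(/[CH:5]=[CH:6]/[CH2:1][SiH3:7])cc1>>FC(F)(F)c1ccc([C@@H:5]([CH:6]=[CH2:1])[SiH3:7])cc1`. In both reactions, Si7 moves from one end of the three-carbon chain to the other. The Si7-C5 bond forms, the Si7-C1 bond breaks, C1-C6 rises to a double bond, and C6-C5 drops to a single bond. The group that varies sits directly on C5, an atom that gains a bond. C1, C6 and Si7 carry the same substituents in both reactions.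

That leaves some open questions. Does the barrier change with the group on C5, and by how much? How do the two silicon-carbon distances compare between the transition states? What charge sits on C1 there?

Let's take the energy question now. Throughout, energies are given in electronic energy at ωB97M-V/def2-TZVP//B3LYP-D3(BJ)/def2-SVP in the gas phase, unless something else is named, and a barrier is counted from the reactant at its lowest located minimum. In the calculation, going from the 4-(trifluoromethyl)phenyl member to the isopropyl member raises the barrier in electronic energy above the reactant at its lowest located minimum at ωB97M-V/def2-TZVP//B3LYP-D3(BJ)/def2-SVP in the gas phase by 1.9 kcal/mol, from 46.8 kcal/mol to 48.7 kcal/mol.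

Now for the transition states, with one note on the terms: the bond orders are of Wiberg's kind, in the IAO basis and the charges are IAO charges, at B3LYP-D3(BJ)/def2-SVP. The group stands on C5. The bond to ask about next is Si7-C5, the one that forms at that atom. The optimised structures show that Si7-C5 at the transition state of the isopropyl member, 2.31 Å, is shorter than that bond at the transition state of the 4-(trifluoromethyl)phenyl member, 2.35 Å. Now look at the other end of the chain, where the bond to silicon breaks. There, Si7-C1 at the transition state of the 4-(trifluoromethyl)phenyl member, 2.43 Å, is longer than that bond at the transition state of the isopropyl member, 2.32 Å.

How far has each bond come within its own member? At the transition state of the isopropyl member, Si7-C5 is less advanced than Si7-C1, and at the transition state of the 4-(trifluoromethyl)phenyl member, Si7-C1 is further along than Si7-C5. As for the place of the saddle point along the path, the transition state is central in both members.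

Next, look at where the step ends. For the two products, the reaction energy in electronic energy between the separate, relaxed molecules of the two sides at ωB97M-V/def2-TZVP//B3LYP-D3(BJ)/def2-SVP in the gas phase for the 4-(trifluoromethyl)phenyl member, 4.5 kcal/mol, and that for the isopropyl member, 3.7 kcal/mol, are about the same.

Then come the charges on the reacting atoms. Among these, the two members are about the same in the charge on Si7 and the charge on C5, all at the transition state. C1 is the atom that sets the members apart: the charge on C1 at the transition state of the 4-(trifluoromethyl)phenyl member, -0.40 e, is more positive than that at the transition state of the isopropyl member, -0.45 e.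

Does the charge on C1 at the transition state go with the barrier in this pair?

In this pair the lower barrier in electronic energy above the reactant at its lowest located minimum at ωB97M-V/def2-TZVP//B3LYP-D3(BJ)/def2-SVP in the gas phase goes with the less negative charge on C1 at the transition state.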